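Start with the groups at the reacting atoms in `COC(OC)[C:2]#[C:4][CH2:5][N+:7](C)(C)[O-:9]>>COC(OC)[C:2](=[C:4]=[CH2:5])[O:9][N:7](C)C`. The step drawn here, read from left to right, is a [2,3] shift of propargylamine N-oxides to O-allenyl hydroxylamines.

C2 is one end of a carbon-carbon triple bond, and its other neighbour is an acetal carbon that carries one hydrogen and two methoxy groups. C4 is the other end of that triple bond and is joined to C5, a methylene carbon. C5 is bonded to N7, and N7 bears two methyl groups and O9. In the reactant N7 carries a formal positive charge and O9 a formal negative charge, and the molecule as a whole is neutral. O9 has no bond to carbon in the reactant. In the drawing C4, C5 and N7 stand between C2 and O9 along the chain. One bond forms, C2-O9, and one breaks, C5-N7. C2-C4 is a triple bond on the left and a double bond on the right, and C4-C5 rises to a double bond. The product is an allene: the chain C2, C4, C5 has two adjacent double bonds and ends in a methylene carbon. O9 now links C2 to N7, and neither N7 nor O9 carries a formal charge.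

The two barriers told here count from the reactant at its lowest located minimum; in this class one molecule passes through the saddle point; all at B3LYP-D3(BJ)/def2-SVP, geometries and harmonic frequencies too, as an ideal gas at 298.15 K and 1 atm. To reach a free energy of activation the electronic barrier is corrected for zero-point energy, for thermal enthalpy and, through minus the temperature times its change, for entropy. This step has an electronic barrier of 12.2 kcal/mol; in free energy it stands at 11.8 kcal/mol: a correction of -0.4 kcal/mol. 36 of this class's steps give a median correction of -1.8 kcal/mol; their middle four fifths span -2.1 kcal/mol to -0.8 kcal/mol; the step told here lies over that range. On a further step of the class take 1.8 kcal/mol off the electronic barrier and keep a margin of 1.0 kcal/mol: that held in at least four of five counted steps. The rule's answer for this step is 10.4 kcal/mol, the calculated barrier 11.8 kcal/mol; they part by 1.4 kcal/mol: outside the margin. B3LYP-D3(BJ)/def2-SVP puts this step's electronic barrier too low: on the same geometries ωB97M-V/def2-TZVP gives 21.7 kcal/mol.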